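`C[O:8][C@H:2](O)[C@@H:9]1N[CH2:6]1`

C2 carries a hydroxyl group and the methoxy group through O8, and its neighbour C9 belongs to a three-membered ring with the nitrogen and the methylene carbon C6: `C[O:8][C@H:2](O)[C@@H:9]1N[CH2:6]1>>C[O:8][C@@H:9]1N[CH2:6][C@H:2]1O`. C2-C6 and C9-O8 form, while C9-C6 and C2-O8 break. The methylene carbon C6 and the methoxy oxygen O8 trade places between C2 and C9, and the hydroxyl group stays on C2. The drawn ring of three atoms becomes a ring of four atoms: C2, C6, the nitrogen and C9.

From these structures one would expect the path to open with a loosening of C2-O8. The forecaster reasoned that this would leave a cation at C2 supported by a lone pair of the hydroxyl group. It reasoned that such a cation would invite C9-C6 to migrate. The positive charge developing at C9 should draw support from the lone pair of the ring nitrogen. The forecaster expected O8 to close onto C9 last. It concluded that C2-C6 would change ahead of C9-C6. The forecaster judged that the barrier would be high for a neutral rearrangement with charge separation at the transition state. It expected the opening of the small ring and the two heteroatoms to keep the barrier within bounds. The transition state should sit roughly midway along the path. The forecaster pictured an ionization-like stage followed by a recombination stage.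

Energies are given in electronic energy at B3LYP-D3(BJ)/def2-SVP in the gas phase, unless something else is named, and a barrier is counted from the minimum at the reactant end of the path. Further, bond orders are Wiberg bond orders in the IAO basis. C2-O8 and C9-C6 are the bonds to watch on the climb: 3% into the stretch of the path in which the bonds change, the electronic energy at B3LYP-D3(BJ)/def2-SVP in the gas phase stands at 27.0 kcal/mol above the minimum at the reactant end of the path; C2-C6 is 2.60 Å long (bond order 0.01), C9-O8 is 2.29 Å long (0.02), C9-C6 is 1.48 Å long (0.96), C2-O8 is 1.76 Å long (0.75).

In what sequence do the bonds change along the path? The blind forecast that C2-C6 would change before C9-C6 along the path does not hold: along the path C9-C6 changes before C2-C6. The forecast that the path would run in two stages does not hold: along the path the bonds change in one stage. Of the two bonds at C2, along the path C2-O8 changes before C2-C6.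

Where does the transition state lie? The transition state lies at 49% of the stretch of the path in which the bonds change. The blind forecast that the transition state would be central holds: the four forming and breaking bonds have made 49% of their change in bond order at the transition state, on average: by that measure (under 40% early, over 60% late) it is central; where it lies on the way, in per cent of the stretch, is another measure.

How high is the saddle point? The climb comes out as a barrier in electronic energy above the minimum at the reactant end of the path at ωB97M-V/def2-TZVP//B3LYP-D3(BJ)/def2-SVP in the gas phase that comes to 91.7 kcal/mol. Beside it stands a barrier in electronic energy above the minimum at the reactant end of the path at B3LYP-D3(BJ)/def2-SVP in the gas phase that comes to 83.7 kcal/mol. The blind forecast of 42.0 kcal/mol for the barrier in electronic energy above the minimum at the reactant end of the path at B3LYP-D3(BJ)/def2-SVP in the gas phase lies 41.7 kcal/mol under the calculated value.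

Beyond the saddle point, the bonds to read are C9-O8 and C2-C6: 75% into the stretch of the path in which the bonds change, the electronic energy at B3LYP-D3(BJ)/def2-SVP in the gas phase stands at 59.0 kcal/mol above the minimum at the reactant end of the path; C2-C6 is 2.26 Å long (bond order 0.65), C9-O8 is 1.63 Å long (0.77), C9-C6 is 2.12 Å long (0.07), C2-O8 is 2.33 Å long (0.04). By these numbers the forecast that O8 would close onto C9 last does not hold: here C9-O8 is further formed than C2-C6. The point at 75% of that stretch is not the path's end: its energy stands 63.2 kcal/mol above the minimum at the product end of the path. The calculation gives a -4.2 kcal/mol reaction energy in electronic energy between the minima at the two ends of the path at B3LYP-D3(BJ)/def2-SVP in the gas phase.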